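Start with the diene `[CH2:8]=[CH:4][C:1](=[CH2:6])OC`. C1 carries a methoxy group and sits between the methylene end C6 and the vinyl carbon C4, which is joined to the other methylene end, C8. In the partner `O=C/[CH:9]=[CH:5]/C(F)(F)F`, C9 bears the aldehyde group and C5 bears the trifluoromethyl group. Two new bonds are drawn in the product `CO[C:1]1=[CH:4][CH2:8][C@@H:9](C=O)[C@H:5](C(F)(F)F)[CH2:6]1`: C8-C9 forms and C6-C5 forms. C8-C4 drops to a single bond, C1-C6 drops to a single bond and C9-C5 drops to a single bond, while C4-C1 rises to a double bond. At the transition state the reacting atoms form a ring of six, endo, with the diene s-cis.

How high is the barrier? That question hides several others. Which kind of energy is meant, and from where does the count start?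

One convention has to come before any number: what follows is electronic energy at ωB97M-V/def2-TZVP on geometries from B3LYP-D3(BJ)/def2-SVP in the gas phase wherever nothing else is named, with each barrier counted from the separated molecules. Under that convention the calculation gives a 12.0 kcal/mol barrier in electronic energy above the separated molecules at ωB97M-V/def2-TZVP//B3LYP-D3(BJ)/def2-SVP in the gas phase.

Now walk through the kinds of energy. With vibrations in their ground state included, the same saddle point shows a 13.8 kcal/mol barrier in electronic energy with zero-point energy above the separated molecules at ωB97M-V/def2-TZVP//B3LYP-D3(BJ)/def2-SVP in the gas phase. The next kind yields a 13.0 kcal/mol barrier in enthalpy above the separated molecules at ωB97M-V/def2-TZVP//B3LYP-D3(BJ)/def2-SVP in the gas phase. The step after that is the one a bench chemist tends to overlook, and here the computed value is a 27.9 kcal/mol barrier in free energy (harmonic, 1 atm) above the separated molecules at ωB97M-V/def2-TZVP//B3LYP-D3(BJ)/def2-SVP in the gas phase. Treating the soft vibrations differently, one finds a 28.3 kcal/mol barrier in free energy (low modes after Grimme, 1 atm) above the separated molecules at ωB97M-V/def2-TZVP//B3LYP-D3(BJ)/def2-SVP in the gas phase.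

A free energy also needs a reference concentration. The standard state for dissolved species takes every solute at a concentration of one mole per litre and not as a gas at atmospheric pressure. On that footing the number to quote is a 26.4 kcal/mol barrier in free energy (low modes after Grimme, 1 M) above the separated molecules at ωB97M-V/def2-TZVP//B3LYP-D3(BJ)/def2-SVP in the gas phase.

What remains is the starting point of the count. The two partners can meet in a complex ahead of the saddle point, and that complex is a zero of its own. Counting from it, the optimised structures lead to an 8.7 kcal/mol barrier in electronic energy above the complex of the two partners at ωB97M-V/def2-TZVP//B3LYP-D3(BJ)/def2-SVP in the gas phase. For the free energy from that same zero, the result is an 11.4 kcal/mol barrier in free energy (low modes after Grimme, 1 M) above the complex of the two partners at ωB97M-V/def2-TZVP//B3LYP-D3(BJ)/def2-SVP in the gas phase.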